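Student: When somebody quotes "the barrier" for this cycloaddition, which number do they mean?

Tutor: Let us begin with the drawn structures, `COC(=O)C[N+:3](=[CH2:2])[O-:7]` and `C[C:9]#[CH:4]`. C2 is a bare methylene end, double-bonded to N3. N3 carries the formal positive charge and O7 the negative one, and the ester group sits one methylene away from N3. In the alkyne, C9 bears a methyl group and C4 only a hydrogen. Two bonds form, C2-C9 and O7-C4, and the result is the ring of five atoms in `COC(=O)CN1CC(C)=CO1`.

From these structures the forecaster reasoned that a triple bond must be distorted to react, so the climb should be moderately high. The forecaster judged the ester group to be remote and expected it to change the picture only slightly. It thought the methyl group would help mildly. For the reaction energy, the forecaster reasoned that two pi bonds would be traded for two sigma bonds, and it expected a strongly exothermic step.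

Now a convention is needed: barriers are counted from the separated molecules; unless something else is named they are given in electronic energy, in the gas phase, at ωB97M-V/def2-TZVP//B3LYP-D3(BJ)/def2-SVP. In that convention the saddle point has a barrier of 13.3 kcal/mol in electronic energy above the separated molecules at ωB97M-V/def2-TZVP//B3LYP-D3(BJ)/def2-SVP in the gas phase. On this height, the blind forecast of 17.0 kcal/mol for the barrier in electronic energy above the separated molecules at ωB97M-V/def2-TZVP//B3LYP-D3(BJ)/def2-SVP in the gas phase lies 3.7 kcal/mol over the calculated value. The product side lies at a reaction energy of -51.3 kcal/mol in electronic energy between the separate, relaxed molecules of the two sides at ωB97M-V/def2-TZVP//B3LYP-D3(BJ)/def2-SVP in the gas phase. The blind forecast of -42.0 kcal/mol for the reaction energy in electronic energy between the separate, relaxed molecules of the two sides at ωB97M-V/def2-TZVP//B3LYP-D3(BJ)/def2-SVP in the gas phase lies 9.3 kcal/mol over the calculated value.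

Next we change the kind of energy. With vibrations in their ground state we get a barrier of 15.0 kcal/mol in electronic energy with zero-point energy above the separated molecules at ωB97M-V/def2-TZVP//B3LYP-D3(BJ)/def2-SVP in the gas phase. Thermal terms lead to a barrier of 14.1 kcal/mol in enthalpy above the separated molecules at ωB97M-V/def2-TZVP//B3LYP-D3(BJ)/def2-SVP in the gas phase. The following kind is a barrier of 27.1 kcal/mol in free energy (harmonic, 1 atm) above the separated molecules at ωB97M-V/def2-TZVP//B3LYP-D3(BJ)/def2-SVP in the gas phase. The treatment of low modes after Grimme places each vibration's entropy between that of a harmonic oscillator and that of a free rotor, closer to the rotor the softer the vibration, while zero-point energy and enthalpy stay harmonic. Applied to this saddle point, it yields a barrier of 27.2 kcal/mol in free energy (low modes after Grimme, 1 atm) above the separated molecules at ωB97M-V/def2-TZVP//B3LYP-D3(BJ)/def2-SVP in the gas phase. With the other standard state the calculation finds a barrier of 25.3 kcal/mol in free energy (low modes after Grimme, 1 M) above the separated molecules at ωB97M-V/def2-TZVP//B3LYP-D3(BJ)/def2-SVP in the gas phase.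

Then the level of theory: with the saddle point and the minima on both sides kept as optimised at B3LYP-D3(BJ)/def2-SVP, the barrier in electronic energy above the separated molecules in the gas phase comes to 7.6 kcal/mol at B3LYP-D3(BJ)/def2-SVP, 12.7 kcal/mol at B3LYP-D3(BJ)/def2-TZVP, 6.7 kcal/mol at PBE0-D3(BJ)/def2-SVP and 13.3 kcal/mol at ωB97M-V/def2-TZVP. Against the geometry's own level, in electronic energy in the gas phase, the change from B3LYP-D3(BJ)/def2-SVP to B3LYP-D3(BJ)/def2-TZVP//B3LYP-D3(BJ)/def2-SVP raises the barrier, counted from the separated molecules, by 5.1 kcal/mol. Likewise, in electronic energy in the gas phase, the change from B3LYP-D3(BJ)/def2-SVP to PBE0-D3(BJ)/def2-SVP//B3LYP-D3(BJ)/def2-SVP moves the barrier, counted from the separated molecules, by 0.9 kcal/mol, which counts as about the same.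

The medium comes at the end. For toluene, going from the gas phase to the SMD (solvation model based on density) continuum model of toluene at B3LYP-D3(BJ)/def2-SVP, in electronic energy, raises the barrier, counted from the separated molecules, by 2.5 kcal/mol. For acetonitrile, going from the gas phase to the SMD (solvation model based on density) continuum model of acetonitrile at B3LYP-D3(BJ)/def2-SVP, in electronic energy, raises the barrier, counted from the separated molecules, by 4.4 kcal/mol.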